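Student: When somebody quotes "the barrier" of this allyl shift, which number do they mean?

Tutor: Look at the drawing of `F[c:11]1[cH:5][cH:7][c:4]([O:9][CH2:13][CH:1]=[CH2:6])[cH:3][cH:8]1` before any number. The ring carbon C4 carries the ether oxygen O9, and O9 carries an allyl chain running C13, C1, C6. Next to C4 sits C7, which bears only a hydrogen. The fluorine stands on C11, across the ring from C4. In the step, C7-C6 forms and O9-C13 breaks. C4-O9 rises to a double bond, C13-C1 rises to a double bond, and C1-C6 drops to a single bond. The atoms O9, C4, C7, C6, C1 and C13 make a ring of six at the transition state, in a chair shape, and the product is the dienone `C=CC[C@@H]1C=C(F)C=CC1=O`.

From the structures alone, the forecaster reasoned that the cost should lie in stretching the carbon-oxygen bond and disturbing the ring's cyclic conjugation. It thought that the new carbon-carbon bond and the emerging carbonyl would repay only part of this. The fluorine was expected to change little from its remote position. For the reaction energy, the forecaster argued that the carbonyl and the new carbon-carbon bond should outweigh what is given up, and it expected the loss of the ring's conjugation to leave only a mild release of energy.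

Now a convention is needed: the level is ωB97M-V/def2-TZVP//B3LYP-D3(BJ)/def2-SVP in the gas phase and the energies are given in electronic energy, unless something else is named; a barrier is counted from the reactant at its lowest located minimum. The calculation gives a barrier of 40.4 kcal/mol in electronic energy above the reactant at its lowest located minimum at ωB97M-V/def2-TZVP//B3LYP-D3(BJ)/def2-SVP in the gas phase. On the height of the climb, the blind forecast of 33.0 kcal/mol for the barrier in electronic energy above the reactant at its lowest located minimum at ωB97M-V/def2-TZVP//B3LYP-D3(BJ)/def2-SVP in the gas phase came out 7.4 kcal/mol too low. For the energy between the two sides, the blind forecast of -7.0 kcal/mol for the reaction energy in electronic energy between the separate, relaxed molecules of the two sides at ωB97M-V/def2-TZVP//B3LYP-D3(BJ)/def2-SVP in the gas phase came out 16.4 kcal/mol too low.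

That number is only one way to quote this saddle point. Walk through the kinds of energy. With the vibrations' ground level included, going from electronic energy to electronic energy with zero-point energy lowers the barrier by 1.5 kcal/mol. The enthalpy of activation is the difference in heat content between the transition state and the reactant, thermal terms included. Here going from electronic energy to enthalpy lowers the barrier by 1.8 kcal/mol. In the next kind, going from electronic energy to free energy (harmonic, 1 atm) moves the barrier by 0.4 kcal/mol, which counts as about the same. With the soft vibrations treated differently, going from electronic energy to free energy (low modes after Grimme, 1 atm) moves the barrier by 0.9 kcal/mol, which counts as about the same. With the other standard state the calculation gives a barrier of 40.0 kcal/mol in free energy (harmonic, 1 M) above the reactant at its lowest located minimum at ωB97M-V/def2-TZVP//B3LYP-D3(BJ)/def2-SVP in the gas phase.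

There remains the question of the starting point. The path that leads back from the saddle point ends in a minimum of its own. For this second starting point the calculation gives a barrier of 39.8 kcal/mol in electronic energy above the minimum at the reactant end of the path at ωB97M-V/def2-TZVP//B3LYP-D3(BJ)/def2-SVP in the gas phase.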